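Take the starting anion as drawn, `FC(F)(F)c1ccc[c:3]2c1[c:4]([C:2](=[O:9])[O-:5])[n:8][o:1]2`. The carboxylate group, C2 with O9 and O5, sits on C4. C4 is part of a five-membered ring, and N8 and O1 are the next two atoms round that ring, with O1 joined to C3 of the benzene ring. The trifluoromethyl group stands on the benzene ring, on the carbon next to the ring-fusion carbon that carries C4. So the acid group and the weak-looking link between nitrogen and oxygen are only one atom apart in the drawing.

The whole step as drawn is `FC(F)(F)c1ccc[c:3]2c1[c:4]([C:2](=[O:9])[O-:5])[n:8][o:1]2>>[O:9]=[C:2]=[O:5].FC(F)(F)c1ccc[c:3]([O-:1])c1[C:4]#[N:8]`. As drawn, from left to right, this step is a Kemp decarboxylation, in which a 1,2-benzisoxazole-3-carboxylate loses carbon dioxide in one step as the N-O bond breaks.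

Two bonds have to break, C2-C4 and N8-O1. On the right of the drawing, C2 has left with O9 and O5 as carbon dioxide. C4 and N8 have become a cyano group on the benzene ring, and O1 is now a phenolate oxygen on C3. The cyano group ends up between that oxygen's carbon and the carbon with the trifluoromethyl group. To keep the accounts straight for what comes next, the charges are IAO charges and the bond orders are of Wiberg's kind, in the IAO basis, at B3LYP-D3(BJ)/ma-def2-SVP (with p functions on hydrogen).

What would a chemist guess from this drawing alone? The forecaster reasoned that C2-C4 would be further along than N8-O1 at the transition state. It reasoned that cleaving C2-C4 would release a neutral, stable fragment, and that the carbanion character left at C4 would trigger the scission of N8-O1. So C2-C4 should be long at the transition state, and N8-O1 should be stretched only moderately. The forecaster judged the driving force strong. It reasoned that the trifluoromethyl group would lower the barrier by its inductive pull. The forecaster also thought the polar medium should help keep the barrier down.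

Now the structures themselves. The starting anion has C2-C4 measuring 1.53 Å at the reactant end of the path and N8-O1 measuring 1.41 Å. The saddle point, which carries a single imaginary frequency of 462i cm-1, has C2-C4 at 1.90 Å and N8-O1 at 2.00 Å at the transition state. The forecast of 2.05 Å for C2-C4 was 0.15 Å too long, which counts as a hit. Turning to the nitrogen-oxygen bond, the forecast of 1.62 Å for N8-O1 was 0.38 Å too short.

How far has each breaking bond come? C2-C4 has covered 51% of the way to its product bond order, and N8-O1 has covered 61% of the way to its product bond order. The bond order of C2-C4 at the transition state, 0.44, and that of N8-O1, 0.41, are about the same. The blind forecast that C2-C4 would be further along than N8-O1 at the transition state has the numbers leaning against it: they put N8-O1 ahead, though not by enough on every measure for a firm call. And what moves in the crossing itself? Of the stretching of the two breaking bonds in the imaginary mode, C2-C4 makes up 52%.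

The departing carbon dioxide unit is taking shape at this point, with an O5-C2 bond order of 1.69 at the transition state and an O9-C2 bond order of 1.70. On the ring side, the structure has a C4-N8 bond order of 2.14 and an O1-C3 bond order of 1.34. The two breaking bonds have made 56% of their change in bond order on average, and this is a central transition state. Along the path the bonds change in one stage.

That leaves the question any synthetic chemist asks: how hard is the step, and where does it end? Unless something else is named, an energy here is an electronic energy at ωB97M-V/def2-TZVP on geometries from B3LYP-D3(BJ)/ma-def2-SVP (with p functions on hydrogen) in a conductor-like polarizable continuum model of acetonitrile, and a barrier is counted from the reactant at its lowest located minimum; the geometries were optimised in that medium too. The calculation gives a barrier of 26.8 kcal/mol in electronic energy above the reactant at its lowest located minimum at ωB97M-V/def2-TZVP//B3LYP-D3(BJ)/ma-def2-SVP (with p functions on hydrogen) in a conductor-like polarizable continuum model of acetonitrile. The blind forecast of 18.0 kcal/mol for the barrier in electronic energy above the reactant at its lowest located minimum at ωB97M-V/def2-TZVP//B3LYP-D3(BJ)/ma-def2-SVP (with p functions on hydrogen) in a conductor-like polarizable continuum model of acetonitrile was 8.8 kcal/mol too low. The far side of the step comes with a -25.4 kcal/mol reaction energy in electronic energy between the separate, relaxed molecules of the two sides at ωB97M-V/def2-TZVP//B3LYP-D3(BJ)/ma-def2-SVP (with p functions on hydrogen) in a conductor-like polarizable continuum model of acetonitrile.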